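Let us begin with what the forecaster could see, and what it could not. It had no number from the calculation: no barrier, no length, no charge. It did have the structures, the bonds that change, the level and the medium. You start from the same place, with the reaction as drawn: `CC(=O)OC[C:9]1=[C:7](C#N)[C:10](=[O:3])[C:4](=[O:1])[O:6]1>>CC(=O)OC[C:9]([C:7](C#N)=[C:10]=[O:3])=[O:6].[C-:4]#[O+:1]`. The step drawn here, read from left to right, is a loss of carbon monoxide from a furan-2,3-dione to an alpha-oxoketene.

What can you read off the drawing? The five-membered ring runs from C9 to C7, on to C10 and C4, then through O6 and back to C9. C10 carries the carbonyl oxygen O3, and C4 carries the carbonyl oxygen O1. The cyano group sits on C7, and a methylene bearing the ester group sits on C9. Two bonds break, O6-C4 and C4-C10. C4 then leaves with O1 as carbon monoxide, with C4-O1 rising from a double to a triple bond. In what stays behind, C7-C9 drops to a single bond, while C10-C7 and O6-C9 each rise to a double bond. C7, C10 and O3 end up in the ketene, and O6 ends up as a ketone oxygen on C9.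

What should this cost, and what should the saddle point look like? The forecaster reasoned that disrupting the ring conjugation would set the electronic barrier. It expected C4-C10 to stretch further than O6-C4. The forecaster argued that stretching C4-C10 would generate a stabilized ketene-like fragment. It reasoned that O6 could still donate into the departing carbonyl carbon, and that this would keep O6-C4 only moderately stretched. The forecaster guessed a figure for the barrier and one for each of the two lengths. It expected a central transition state overall.

Now to the calculation. How high is the climb? The level is PBE0-D3(BJ)/def2-SVP//B3LYP-D3(BJ)/def2-SVP in the gas phase, the energies are given in electronic energy and a barrier is counted from the minimum at the reactant end of the path, unless something else is named. In the calculation, level after level on the same structures (the saddle point and the minima on both sides, from B3LYP-D3(BJ)/def2-SVP), the barrier in electronic energy above the minimum at the reactant end of the path in the gas phase reads 27.7 kcal/mol at B3LYP-D3(BJ)/def2-SVP, 27.0 kcal/mol at B3LYP/6-31G(d), 28.6 kcal/mol at M06-2X/6-31G(d), 32.3 kcal/mol at ωB97X-D/def2-SVP and 34.7 kcal/mol at PBE0-D3(BJ)/def2-SVP. The blind forecast of 28.0 kcal/mol for the barrier in electronic energy above the minimum at the reactant end of the path at PBE0-D3(BJ)/def2-SVP//B3LYP-D3(BJ)/def2-SVP in the gas phase came out 6.7 kcal/mol too low. The same path has a reaction energy of 26.2 kcal/mol in electronic energy between the minima at the two ends of the path at PBE0-D3(BJ)/def2-SVP//B3LYP-D3(BJ)/def2-SVP in the gas phase. And with a continuum solvent around the molecule? Going from the gas phase to the SMD (solvation model based on density) continuum model of toluene at B3LYP-D3(BJ)/def2-SVP, in electronic energy, raises the barrier, counted from the reactant at its lowest located minimum, by 2.6 kcal/mol. Going from the gas phase to the SMD (solvation model based on density) continuum model of acetonitrile at B3LYP-D3(BJ)/def2-SVP, in electronic energy, raises the barrier, counted from the reactant at its lowest located minimum, by 4.1 kcal/mol.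

Turn next to the geometry, and take the ring's carbon-oxygen bond. The optimised reactant has O6-C4 measuring 1.41 Å at the reactant end of the path, and the saddle point has O6-C4 measuring 2.19 Å at the transition state. The forecast of 1.70 Å for O6-C4 came out 0.49 Å too short. And the carbon-carbon bond? Its stretch runs from C4-C10 measuring 1.56 Å at the reactant end of the path to C4-C10 measuring 2.16 Å at the transition state. The forecast of 2.10 Å for C4-C10 came out 0.06 Å too short, which counts as a hit.

How far have the bonds come at that point? Charges are IAO charges and bond orders are Wiberg bond orders in the IAO basis, at B3LYP-D3(BJ)/def2-SVP. The bond order of C4-C10 at the transition state, 0.29, is larger than that of O6-C4, 0.17. Around the rest of the ring, the saddle point shows a bond order of 1.70 for O6-C9 at the transition state, a bond order of 1.37 for C10-C7 and a bond order of 1.09 for C7-C9. What about the charges on the two carbons that part company? On C4 you find a charge of 0.47 e on C4 at the reactant end of the path, and then a charge of 0.26 e on C4 at the transition state. On C10 you find a charge of 0.31 e on C10 at the reactant end of the path, and then a charge of 0.47 e on C10 at the transition state. Now the motion as a whole. Along the path the bonds change in one stage, and along the path O6-C4 changes before C4-C10. O6-C4 has covered 82% of the way to its product bond order at the transition state, and C4-C10 has covered 67% of the way to its product bond order. On average the two breaking bonds stand at 74% of their change in bond order. The blind forecast that the transition state would be central does not hold: the saddle point is late. With the geometries unchanged, a better level, ωB97M-V/def2-TZVP, gives this step a barrier of 26.5 kcal/mol and a reaction energy of +11.4 kcal/mol.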